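One step lies in front of me: `O=[N+]([O-])c1oc(cc1)/[CH:2]=[CH:5]/C(=O)c1c(=O)oc2ccccc2c1.[cH:4]1[cH:6][cH:3][cH:7]o1>>c12ccccc2oc(c(C([C@H:5]2[C@H:2](c3oc(cc3)[N+](=O)[O-])[C@H:7]3[CH:3]=[CH:6][C@@H:4]2O3)=O)c1)=O`.

The forecaster thought the furan would be a poor partner. It reasoned that the reaction would sacrifice the stabilization of the furan ring, so the barrier should go up. The forecaster judged the alkene of the substrate to be fairly activated. It argued that the ketone should pull electron density out of that alkene. It expected the electron-poor coumarin ring and its lactone to pull further. It reasoned that the nitrofuryl group should also lower the acceptor orbital. It expected some added cost at both forming bonds, since the alkene carries a group at each end. It assumed that a donor-acceptor attraction between the partners in the gas phase would lower the barrier. It guessed one value from this balance.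

The forecaster reasoned next from the polarization of the alkene. It expected the acyl group to make C2 the main electrophilic site. It thought the nitrofuryl group would favor C5 through a longer conjugated path. It judged that influence to be the weaker one. It expected C7 of the furan to attack C2, with negative charge spreading into the ketone and onto C5. It expected C2-C7 to be the shorter forming bond at the saddle point. It expected C5-C4 to be clearly the longer one.

Now I read the drawing myself. C5 carries the ketone carbonyl. C2 carries the nitro-substituted furan ring. In the product, C2-C7 and C5-C4 are new bonds. The furan oxygen bridges C7 and C4. C5-C2 drops to a single bond. C7-C3 and C6-C4 drop to single bonds. C3-C6 turns into a double bond. I commit to that reading and move on.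

In kind, the step is a Diels-Alder reaction.

The structures and energies were produced by a neural network potential, OrbMol v2. The potential imitates ωB97M-V with def2-TZVPD. Energies and geometries both carry a correction from a small network taught on like steps at the potential's target DFT level.

The zero is the separate molecules, with gas-phase electronic energy.

How high is the climb? The computation returns a barrier of 14.7 kcal/mol. The blind forecast of 19.0 kcal/mol for the barrier proved 4.3 kcal/mol too high. The path began from one initial conformer.

Now the balance between the two sides. Next comes an energy of reaction of -11.9 kcal/mol between the separate, relaxed molecules of the two sides.

I turn to the bonds. GFN2-xTB gave charges and Wiberg bond orders.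

I begin with the alkene of the substrate, which shows a bond order of 1.34 for C5-C2 at the saddle point. The furan ring gives three values: a bond order of 1.28 for C7-C3, a bond order of 1.57 for C3-C6 and a bond order of 1.30 for C6-C4.

What about the two partners as wholes? The substrate has taken up electron density at the saddle point, and the furan has given up electron density at the transition state.

Now the new bond at C2. The saddle point has C2-C7 measuring 2.03 Å. The guess of 2.03 Å for C2-C7 turned out right to the printed digit. Beside that stands a bond order of 0.41 for C2-C7, with a C2-C7 length of 1.57 Å at the path's product end.

One bond remains. For the new bond at C5, I note a bond order of 0.32 for C5-C4 in the transition structure, with C5-C4 measuring 1.57 Å in the path's last minimum. The saddle point has a C5-C4 distance of 2.17 Å. The guess of 2.50 Å for C5-C4 lay 0.33 Å too long.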